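In `O=C1CC[N+:1](=[CH2:8])[N-:3]1` the terminal carbon C8 is an unsubstituted methylene on N1, which carries the formal positive charge, and N3, with the formal negative charge, is bonded to the ring carbonyl carbon. In `C[C:2]#[C:9]c1ccccc1F` the alkyne carbon C2 bears a methyl group and its neighbour C9 an ortho-fluorophenyl group. The step joins these two molecules as `O=C1CC[N+:1](=[CH2:8])[N-:3]1.C[C:2]#[C:9]c1ccccc1F>>C[C:2]1=[C:9](c2ccccc2F)[CH2:8][N:1]2CCC(=O)[N:3]21`. Two bonds form, C8-C9 and N3-C2. C8-N1 drops to a single bond, and C9-C2, drawn triple on the left, is drawn double on the right. The step drawn here, read from left to right, is a 1,3-dipolar cycloaddition of an azomethine imine to an alkyne.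

The structures of the saddle point and of the minima on both sides were optimised at B3LYP-D3(BJ)/def2-SVP, and every other level in this discussion is a single point on those structures. The drawing leaves several questions open. How high is the barrier to forming C8-C9 and N3-C2 at the level of the optimisation? How far does that number differ at the other levels? And what reaction energy does each level give for the step? For what follows, here the level is B3LYP-D3(BJ)/def2-SVP in the gas phase, energies are told in electronic energy and a barrier is measured from the separated molecules, save where something else is named.

The shifts come before the barriers themselves, taken one functional after another and, within a functional, one basis set after another. With the first single point, in electronic energy in the gas phase, the change from B3LYP-D3(BJ)/def2-SVP to B3LYP/6-31G(d)//B3LYP-D3(BJ)/def2-SVP raises the barrier, counted from the separated molecules, by 9.0 kcal/mol. The next level keeps the method of the optimisation and changes only the basis set. In electronic energy in the gas phase, the change from B3LYP-D3(BJ)/def2-SVP to B3LYP-D3(BJ)/def2-TZVP//B3LYP-D3(BJ)/def2-SVP raises the barrier, counted from the separated molecules, by 5.3 kcal/mol. A new functional comes in at the third single point. In electronic energy in the gas phase, the change from B3LYP-D3(BJ)/def2-SVP to M06-2X/6-311+G(d,p)//B3LYP-D3(BJ)/def2-SVP raises the barrier, counted from the separated molecules, by 3.6 kcal/mol. Two single points remain, and they share a functional and differ in basis set. For the first of them, in electronic energy in the gas phase, the change from B3LYP-D3(BJ)/def2-SVP to ωB97X-D/6-311+G(d,p)//B3LYP-D3(BJ)/def2-SVP raises the barrier, counted from the separated molecules, by 5.0 kcal/mol. For the second, in electronic energy in the gas phase, the change from B3LYP-D3(BJ)/def2-SVP to ωB97X-D/def2-TZVP//B3LYP-D3(BJ)/def2-SVP raises the barrier, counted from the separated molecules, by 7.5 kcal/mol.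

Now the barriers themselves, with the level of the optimisation at the head and the others in the same order. Keeping the structures of the saddle point and of the minima on both sides as B3LYP-D3(BJ)/def2-SVP gave them, the barrier in electronic energy above the separated molecules in the gas phase is 3.6 kcal/mol at B3LYP-D3(BJ)/def2-SVP, 12.6 kcal/mol at B3LYP/6-31G(d), 8.9 kcal/mol at B3LYP-D3(BJ)/def2-TZVP, 7.2 kcal/mol at M06-2X/6-311+G(d,p), 8.6 kcal/mol at ωB97X-D/6-311+G(d,p) and 11.1 kcal/mol at ωB97X-D/def2-TZVP.

The last open question is the energy of the step as a whole, with the levels again in the same order. The level of the optimisation comes first, with a -61.1 kcal/mol reaction energy at B3LYP-D3(BJ)/def2-SVP in the gas phase, in electronic energy, between the separate, relaxed molecules of the two sides. The next two levels give a -50.8 kcal/mol reaction energy at B3LYP/6-31G(d)//B3LYP-D3(BJ)/def2-SVP in the gas phase, in electronic energy, between the separate, relaxed molecules of the two sides and a -51.0 kcal/mol reaction energy at B3LYP-D3(BJ)/def2-TZVP//B3LYP-D3(BJ)/def2-SVP in the gas phase, in electronic energy, between the separate, relaxed molecules of the two sides. The level after them gives a -57.9 kcal/mol reaction energy at M06-2X/6-311+G(d,p)//B3LYP-D3(BJ)/def2-SVP in the gas phase, in electronic energy, between the separate, relaxed molecules of the two sides. The remaining two give a -60.2 kcal/mol reaction energy at ωB97X-D/6-311+G(d,p)//B3LYP-D3(BJ)/def2-SVP in the gas phase, in electronic energy, between the separate, relaxed molecules of the two sides and a -58.1 kcal/mol reaction energy at ωB97X-D/def2-TZVP//B3LYP-D3(BJ)/def2-SVP in the gas phase, in electronic energy, between the separate, relaxed molecules of the two sides.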